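`C[N+:5]([B-:8](F)(F)[CH2:3][C:7](c1cccc(C#N)c1)=[CH2:6])=[CH2:2]>>C[N:5]([B:8](F)F)[CH2:2][CH2:6][C:7](c1cccc(C#N)c1)=[CH2:3]`

`CC(=O)OC[C:7](=[CH2:6])[CH2:3][B-:8](F)(F)[N+:5](C)=[CH2:2]>>CC(=O)OC[C:7]([CH2:6][CH2:2][N:5](C)[B:8](F)F)=[CH2:3]`

The two reactions shown share their class: either one, taken from left to right as drawn, is a transfer of the allyl group from boron to the imine carbon within the adduct of an allylborane with an imine, over a ring of six, giving an aminoborane.

The single change between the two structures is the group on C7: the 3-cyanophenyl member carries a 3-cyanophenyl ring there, the acetoxymethyl member an acetoxymethyl group. On the left-hand side of each reaction stands one molecule, with B8 bonded to N5, to two fluorines and to the allyl carbon C3. N5 also bears a methyl group and a double bond to the methylene carbon C2. The allyl unit runs from C3 through C7 to the methylene carbon C6, with its double bond between C7 and C6. N5 is drawn with a positive charge and B8 with a negative one. On the right-hand side stands one uncharged molecule, in which a chain runs from N5 through C2 and C6 to C7. For both members, C6-C2 is the new bond and C3-B8 is lost. N5-C2 drops to a single bond, C6-C7 drops to a single bond, and C7-C3 rises to a double bond. On both sides the changed group stands on C7, an atom whose bonds change, and next to C3 and C6. In the 3-cyanophenyl member a ring carbon is joined to C7, and the cyano group sits further off, at the meta position of that ring. In the acetoxymethyl member a methylene carbon is joined to C7, and the ester group sits further off, through its oxygen.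

Reactants and products keep the structures optimised at B3LYP-D3(BJ)/def2-SVP, where their harmonic frequencies are computed as well; for both members the reaction energy is taken between the reactant and the product, each at its lowest located minimum, right-hand side less left-hand side; lower means further towards the negative; at 1.0 kcal/mol or less apart, two reaction energies are too close to call; neither the level nor the medium changes: each number is a reaction energy at B3LYP-D3(BJ)/def2-SVP in the gas phase; free energy is meant at 298.15 K, with each molecule as an ideal gas at 1 atm.

The reaction energies in electronic energy are -24.0 kcal/mol (the 3-cyanophenyl member) and -23.3 kcal/mol (the acetoxymethyl member); the two differ by 0.7 kcal/mol: too close to call.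

In free energy, -22.4 kcal/mol is computed as the reaction energy of the 3-cyanophenyl member, -21.0 kcal/mol as that of the acetoxymethyl member: the 3-cyanophenyl member is lower in reaction energy by 1.4 kcal/mol.

The difference, the acetoxymethyl member's reaction energy less the 3-cyanophenyl member's, is itself a reaction energy: that of a formal exchange, the acetoxymethyl member's reaction run forwards and the 3-cyanophenyl member's run backwards.

The 3-cyanophenyl member's reaction energy shifts by +1.6 kcal/mol between electronic energy and free energy; the acetoxymethyl member's shifts by +2.3 kcal/mol; with its sign, the difference is +0.7 kcal/mol before and +1.4 kcal/mol after the change, 0.7 kcal/mol apart.

In this class, where 182 pairs of 134 reactions are counted, this change of the kind of energy shifts a reaction energy by 1.7 kcal/mol and the difference within a pair by 0.5 kcal/mol, median sizes; in eight pairs out of ten the difference changes by at most 0.9 kcal/mol; for the 102 pairs that can be ranked in electronic energy, the ranking in free energy is the same in 87, reversed in none and too close to call in 15; this pair is one of the pairs counted for the class.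

On a further pair from this class, carry the difference in electronic energy over unchanged; eight times out of ten the difference in free energy lies within 0.9 kcal/mol of that; in 87 of the 102 ranked pairs the lower member stays the same; one reaction energy alone shifts by 1.7 kcal/mol in the median, at least double the 0.5 kcal/mol of a difference; the counts compare one setting with the other and give no verdict on the harmonic treatment.

For this pair the rule is off by 0.7 kcal/mol, a miss within the 0.9 kcal/mol that covers eight pairs in ten; no ranking can be given in electronic energy; in free energy the 3-cyanophenyl member is the lower.

How often such an estimate holds was counted on some computed cases of the class; for further cases it may hold less often.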